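`O=S(=O)(c1ccccc1)[N:2]=[N+:7]=[N-:4].CC(=O)O[CH:8]=[CH2:1]>>CC(=O)O[C@@H:8]1[N:2](S(=O)(=O)c2ccccc2)[N:7]=[N:4][CH2:1]1`

`O=S(=O)(c1ccccc1)[N:2]=[N+:7]=[N-:4].N#CC[CH:8]=[CH2:1]>>N#CC[C@H:8]1[N:2](S(=O)(=O)c2ccccc2)[N:7]=[N:4][CH2:1]1`

The pair shown is made of two reactions of a single class: each time, from left to right as drawn, a 1,3-dipolar cycloaddition of an azide to an alkene.

The single change between the two reactions is the group on C8: an acetoxy group in the acetoxy member, bound through its oxygen atom, and a cyanomethyl group in the cyanomethyl member, bound through its methylene carbon. The left-hand side of each reaction holds two separate molecules. One is benzenesulfonyl azide, a chain of the three nitrogen atoms N2, N7 and N4, with the sulfonyl sulfur on N2, a positive formal charge on N7 and a negative formal charge on N4. The other is a terminal alkene, in which C8 carries the varied group and one hydrogen, and C1 is the methylene end. The right-hand side holds one molecule, a triazoline, whose five-membered ring runs N2, N7, N4, C1, C8. Two bonds are new on that side: N2-C8 forms and N4-C1 forms. No bond is lost outright between the two sides. C8-C1 drops to a single bond, N2-N7 drops to a single bond, and the formal charges on N7 and N4 are gone. In both members the varied group sits directly on C8, an atom whose bonds change: on the left-hand side C8 is an alkene carbon, and on the right-hand side it is the ring carbon bonded to N2 and C1.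

Reactants and products keep the structures optimised at B3LYP-D3(BJ)/def2-SVP, at whichever level their energy is computed; lower means further towards the negative; at 1.0 kcal/mol or less apart, two reaction energies are too close to call; one definition serves both members: right-hand side less left-hand side, taken between the separate, relaxed molecules of the two sides; the four reaction energies are electronic energies, computed for the gas phase.

Taken at B3LYP-D3(BJ)/def2-SVP, the reaction energy is -30.3 kcal/mol in the acetoxy member's case and -29.4 kcal/mol in the cyanomethyl member's: too close to call, the difference being 0.9 kcal/mol.

The reaction energies at ωB97M-V/def2-TZVP are -31.7 kcal/mol (the acetoxy member) and -30.4 kcal/mol (the cyanomethyl member): the acetoxy member is lower in reaction energy by 1.3 kcal/mol.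

The cyanomethyl member's reaction energy less the acetoxy member's equals the energy of an exchange on paper, in which the cyanomethyl member's reaction runs forwards and the acetoxy member's backwards.

The acetoxy member's reaction energy shifts by -1.4 kcal/mol between B3LYP-D3(BJ)/def2-SVP and ωB97M-V/def2-TZVP; the cyanomethyl member's shifts by -1.0 kcal/mol; the difference reads +0.9 kcal/mol at B3LYP-D3(BJ)/def2-SVP and +1.3 kcal/mol at ωB97M-V/def2-TZVP and so changes by 0.4 kcal/mol.

Within the class (490 counted pairs from 505 reactions), the median sizes are 2.9 kcal/mol for the shift of a reaction energy and 0.4 kcal/mol for the change of a difference; in eight pairs out of ten the change stays at 0.9 kcal/mol or less; a lower member can be named at B3LYP-D3(BJ)/def2-SVP in 350 pairs: at ωB97M-V/def2-TZVP the same member is lower in 297, the other in 3, and the call is too close in 50; the pairs counted for the class include this pair.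

In the case of one more pair from this class, no correction is applied: the difference at B3LYP-D3(BJ)/def2-SVP is taken over at ωB97M-V/def2-TZVP, and eight times out of ten that misses by 0.9 kcal/mol or less; the lower member stays the lower in 297 of 350 pairs that can be ranked; a difference changes by 0.4 kcal/mol in the median, a reaction energy on its own shifts by 2.9 kcal/mol: at least twice as much; whether either level is right in itself, these counts do not say.

Carried over unchanged, this pair's difference would be off by 0.4 kcal/mol, within the 0.9 kcal/mol allowed; no ranking can be given at B3LYP-D3(BJ)/def2-SVP; at ωB97M-V/def2-TZVP the acetoxy member is the lower.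

How often such an estimate holds was counted on some computed cases of the class; for further cases it may hold less often.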